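In the reaction `CCC[C:5]([CH2:9][O:8][CH:1]=[CH2:3])=[CH2:6]>>CCC[C:5](=[CH2:9])[CH2:6][CH2:3][CH:1]=[O:8]`, the reactant carries one oxygen, O8, between two carbon arms. On one side O8 is bonded to C1, the inner carbon of a vinyl group whose methylene end is C3. On the other side O8 is bonded to the methylene carbon C9, and C9 is bonded to C5, an alkene carbon that bears a propyl chain and a terminal methylene, C6. Read along the chain, C3, C1, O8, C9, C5 and C6 make a row of six atoms with a double bond at each end of the row. The two outer atoms of that row, C3 and C6, are both methylene carbons with no substituent. Neither structure bears a formal charge.

The product says which bonds must change. C3-C6 forms, and this joins the two ends of the row. O8-C9 breaks, so the oxygen is parted from the allyl arm. C1-O8 rises to a double bond, which makes C1 the carbon of an aldehyde group; C1 keeps its one hydrogen. C9-C5 rises to a double bond as well, so C9 is now the terminal methylene on C5. C3-C1 drops to a single bond, and C5-C6 drops to a single bond. One bond forms, one breaks, and the other four change their order. In the product, C3 and C6 are the two methylene carbons that link the aldehyde carbon C1 to C5. Nothing changes on the propyl chain, which stands on C5 at both ends of the reaction. At the saddle point the reacting atoms form a ring of six atoms, in the shape of a boat.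

What remains is the height of this saddle point. No structure was relaxed in a solvent: each number there rests on single points at the gas-phase geometries and is set against the gas phase; energies are electronic, at B3LYP-D3(BJ)/def2-SVP, the barrier counted from the minimum at the reactant end of the path; 0.5 kcal/mol or less counts as about the same. The calculation gives this rearrangement a barrier of 32.6 kcal/mol in the gas phase. In acetonitrile the conductor-like model lowers the barrier by 1.5 kcal/mol and SMD lowers it by 1.6 kcal/mol. In toluene the conductor-like model lowers the barrier by 0.8 kcal/mol and SMD lowers it by 1.2 kcal/mol. In the conductor-like model the barrier comes out 0.7 kcal/mol lower in acetonitrile than in toluene. The charges are IAO charges. The labelled atoms are, as drawn, C1, C3, C6, C5, C9 and O8, the atoms of the row, at which C3-C6 forms, O8-C9 breaks, C1-O8 and C9-C5 rise to double bonds, and C3-C1 and C5-C6 drop to single bonds. Signs aside, the labelled atoms bear about as much charge at the transition state as at the reactant end of the path. In every 100 steps computed alike whose labelled atoms bear about as much charge, signs aside, at the transition state, acetonitrile in the conductor-like model lowers the barrier in 48, raises it in 17 and leaves it about the same in 35: this step belongs to the 48 with the lower barrier; in SMD acetonitrile lowers this step's barrier.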